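Let us put the step on the board: `C[C:2](=[CH2:5])[C:9](F)=[CH2:8].N#Cc1cccc([CH:1]=[O:3])c1>>C[C:2]1=[C:9](F)[CH2:8][C@H:1](c2cccc(C#N)c2)[O:3][CH2:5]1`. We start with what sits around the reacting atoms. C9 carries the fluorine and stands next to the methylene end C8, while C2 carries the methyl group and stands next to the methylene end C5. On the other partner, C1 is the aldehyde carbon, and it bears an aryl ring with a cyano group in the meta position.

The step drawn here, read from left to right, is a hetero-Diels-Alder reaction of a diene with a heterodienophile.

C8-C1 and C5-O3 are the two new bonds, and the reacting atoms form a ring of six atoms in an endo transition state. In the product C9-C2 rises to a double bond, while C8-C9, C2-C5 and C1-O3 each drop to a single bond.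

What height should we pencil in? The forecaster reasoned that a carbonyl partner should be harder to add across than an all-carbon one. The forecaster expected the methyl group on C2 to help a little, and it thought the fluorine on C9 would do little for the speed. The forecaster argued that the meta cyano group should make the aldehyde a better partner and partly compensate. As for the energy released, the forecaster expected two pi bonds to give way to two sigma bonds, one of them a strong carbon-oxygen bond. It expected a clearly exothermic step, though less so than an all-carbon case because the carbonyl pi bond should be strong.

Now for the numbers. What follows is electronic energy at ωB97M-V/def2-TZVP on geometries from B3LYP-D3(BJ)/def2-SVP in the gas phase, with each barrier counted from the separated molecules, wherever nothing else is named. For the saddle point of this step the calculation gives a barrier of 22.9 kcal/mol at ωB97M-V/def2-TZVP//B3LYP-D3(BJ)/def2-SVP in the gas phase, in electronic energy, above the separated molecules. The blind forecast of 25.0 kcal/mol for the barrier in electronic energy above the separated molecules at ωB97M-V/def2-TZVP//B3LYP-D3(BJ)/def2-SVP in the gas phase lies 2.1 kcal/mol over the calculated value.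

Let us walk through the kinds of energy. With zero-point energy in the count we reach a barrier of 24.3 kcal/mol at ωB97M-V/def2-TZVP//B3LYP-D3(BJ)/def2-SVP in the gas phase, in electronic energy with zero-point energy, above the separated molecules. Enthalpy comes next, with a barrier of 23.7 kcal/mol at ωB97M-V/def2-TZVP//B3LYP-D3(BJ)/def2-SVP in the gas phase, in enthalpy, above the separated molecules.

The free energy of activation is the difference in free energy between the saddle point and the starting state, at a stated temperature and standard state.

The harmonic treatment gives a barrier of 37.4 kcal/mol at ωB97M-V/def2-TZVP//B3LYP-D3(BJ)/def2-SVP in the gas phase, in free energy (harmonic, 1 atm), above the separated molecules. Treating the low modes after Grimme, we write a barrier of 38.5 kcal/mol at ωB97M-V/def2-TZVP//B3LYP-D3(BJ)/def2-SVP in the gas phase, in free energy (low modes after Grimme, 1 atm), above the separated molecules. A change of standard state brings a barrier of 36.6 kcal/mol at ωB97M-V/def2-TZVP//B3LYP-D3(BJ)/def2-SVP in the gas phase, in free energy (low modes after Grimme, 1 M), above the separated molecules.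

Where does the count begin? The two partners also form a complex, and from that minimum we get a barrier of 27.1 kcal/mol at ωB97M-V/def2-TZVP//B3LYP-D3(BJ)/def2-SVP in the gas phase, in electronic energy, above the complex of the two partners. In free energy, the same zero gives a barrier of 29.8 kcal/mol at ωB97M-V/def2-TZVP//B3LYP-D3(BJ)/def2-SVP in the gas phase, in free energy (low modes after Grimme, 1 atm), above the complex of the two partners. Counted from the complex of the two partners the barrier in electronic energy at B3LYP-D3(BJ)/def2-SVP in the gas phase is 6.4 kcal/mol higher than counted from the separated molecules. One caution: in a basis of this size each partner borrows the other's basis functions once the two are close, which lowers the complex and the transition state by a few kcal/mol against the separated molecules (basis-set superposition).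

Where does the step lead? We note a -17.4 kcal/mol reaction energy at B3LYP-D3(BJ)/def2-SVP in the gas phase, in electronic energy, between the minima at the two ends of the path. The path delivers a -20.6 kcal/mol reaction energy at ωB97M-V/def2-TZVP//B3LYP-D3(BJ)/def2-SVP in the gas phase, in electronic energy, between the minima at the two ends of the path. The step ends with a -25.9 kcal/mol reaction energy at ωB97M-V/def2-TZVP//B3LYP-D3(BJ)/def2-SVP in the gas phase, in electronic energy, between the separate, relaxed molecules of the two sides. The blind forecast of -19.0 kcal/mol for the reaction energy in electronic energy between the separate, relaxed molecules of the two sides at ωB97M-V/def2-TZVP//B3LYP-D3(BJ)/def2-SVP in the gas phase lies 6.9 kcal/mol over the calculated value.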